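Notes to self on what "the barrier" means for this cycloaddition. Start from the drawings. The diene `[CH:4]1=[CH:9]C[CH:3]=[CH:6]1` is a five-membered carbocycle: C9 and C3 are the ends of the diene unit, each joined to the ring methylene, and C4 and C6 sit between them. The alkene partner `[CH2:8]=[CH:7]C(=O)C(F)(F)F` has a plain methylene end, C8, while C7 carries the carbonyl group, which in turn bears the trifluoromethyl group. Full labelled equation for reference: `C1[CH:9]=[CH:4][CH:6]=[CH:3]1.O=C(C(F)(F)F)[CH:7]=[CH2:8]>>O=C(C(F)(F)F)[C@H:7]1[C@H:3]2C[C@H:9]([CH:4]=[CH:6]2)[CH2:8]1`.

Reading reactants against product: C9-C8 forms and C3-C7 forms. C9-C4 drops to a single bond, and so does C6-C3. C4-C6 rises to a double bond. C8-C7 drops to a single bond. At the saddle point the reacting atoms form a ring of six atoms, the approach is exo, and the enone is s-cis. The product `O=C([C@@H]1C[C@H]2C=C[C@@H]1C2)C(F)(F)F` is a bicycle with the methylene as bridge.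

Questions to keep open. How high is the saddle point? From which starting point is that height counted? What does the same geometry give at other levels?

Convention before any energy: what follows is electronic energy at ωB97M-V/def2-TZVP on geometries from B3LYP-D3(BJ)/def2-SVP in the gas phase wherever nothing else is named, with each barrier counted from the separated molecules. With that fixed, the climb to the saddle point is a barrier in electronic energy above the separated molecules at ωB97M-V/def2-TZVP//B3LYP-D3(BJ)/def2-SVP in the gas phase that comes to 9.1 kcal/mol.

Starting point of the count. The two partners form a complex on the way in, and that complex is a zero of its own. The same saddle point then has a barrier in electronic energy above the complex of the two partners at ωB97M-V/def2-TZVP//B3LYP-D3(BJ)/def2-SVP in the gas phase that comes to 14.1 kcal/mol. How far apart do the two zeros lie at the geometry's own level? There, counted from the complex of the two partners the barrier in electronic energy at B3LYP-D3(BJ)/def2-SVP in the gas phase is 8.1 kcal/mol higher than counted from the separated molecules. The depth of the complex is no sharp number here: in a double-zeta basis close partners borrow each other's basis functions, and that lowers both the complex and the transition state by a few kcal/mol against the separated molecules.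

Level of theory. Same structures, several levels side by side: with the saddle point and the minima on both sides kept as optimised at B3LYP-D3(BJ)/def2-SVP, the barrier in electronic energy above the separated molecules in the gas phase comes to 2.3 kcal/mol at B3LYP-D3(BJ)/def2-SVP, 6.2 kcal/mol at B3LYP-D3(BJ)/def2-TZVP, 6.1 kcal/mol at M06-2X/6-311+G(d,p), 2.7 kcal/mol at PBE0-D3(BJ)/def2-TZVP and 9.1 kcal/mol at ωB97M-V/def2-TZVP. As shifts against the level of the geometry, one by one: set against B3LYP-D3(BJ)/def2-SVP, B3LYP-D3(BJ)/def2-TZVP//B3LYP-D3(BJ)/def2-SVP raises the barrier, counted from the separated molecules, by 3.9 kcal/mol, both in electronic energy in the gas phase. Next functional: set against B3LYP-D3(BJ)/def2-SVP, M06-2X/6-311+G(d,p)//B3LYP-D3(BJ)/def2-SVP raises the barrier, counted from the separated molecules, by 3.8 kcal/mol, both in electronic energy in the gas phase. Then the remaining hybrid: set against B3LYP-D3(BJ)/def2-SVP, PBE0-D3(BJ)/def2-TZVP//B3LYP-D3(BJ)/def2-SVP moves the barrier, counted from the separated molecules, by 0.4 kcal/mol, which counts as about the same, both in electronic energy in the gas phase.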